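Which bonds have to be made and broken in `COC(=O)OC[C@@:1]1([Cl:2])[N:7]=[N:8]1>>COC(=O)OC[C:1][Cl:2].[N:7]#[N:8]`?

As drawn, from left to right, this step is a loss of dinitrogen from a diazirine to a carbene.

Start with the bonds that break, C1-N7 and C1-N8: these are the two bonds that tie the carbon C1 to the nitrogens, and both are lost as drawn. No connection between two atoms that were apart is drawn anywhere, so there is no new bond to make. The bond between the nitrogens, N7-N8, is there on both sides of the arrow, and its drawn order changes: it is a double bond in the reactant and a triple bond in the product. C1-Cl2 is drawn as a single bond on both sides.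

Now look at the reactant itself. `COC(=O)OCC1(Cl)N=N1` holds a three-membered ring of one carbon and two nitrogens. In the labelled drawing, `COC(=O)OC[C@@:1]1([Cl:2])[N:7]=[N:8]1`, the carbon is C1 and the nitrogens are N7 and N8. Each nitrogen is bonded only to the other nitrogen and to C1. Outside the ring, C1 bears two groups: the chlorine Cl2 and a methylene group. That methylene carbon is bonded to an oxygen of a methyl carbonate group, whose carbonyl carbon carries two single-bonded oxygens, one of them bearing the methyl group. None of the bonds in this chain is among those that change.

Two molecules come out of the step: `[N:7]#[N:8]`, dinitrogen, made of N7 and N8, and `COC(=O)OC[C:1][Cl:2]`, where the ring is gone and C1 now bears only Cl2 and the methylene group.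

Geometries from B3LYP-D3(BJ)/def2-SVP; on them electronic energies in the gas phase, barriers from the reactant at its lowest located minimum. Between M06-2X/def2-TZVP and ωB97M-V/def2-TZVP this step's barrier moves by -2.6 kcal/mol: from 34.6 kcal/mol to 32.0 kcal/mol. Over 56 steps of the class, computed alike, that change has a median of -2.1 kcal/mol; its middle eight tenths run from -2.4 kcal/mol to -1.8 kcal/mol: this step lies under the lower end of that span. A next step of this class computed alike: its barrier at M06-2X/def2-TZVP plus the class's median, give or take 0.3 kcal/mol, is what to expect at ωB97M-V/def2-TZVP: it held in eight of ten or more of these steps. For this step the sum is 32.5 kcal/mol and the barrier at ωB97M-V/def2-TZVP 32.0 kcal/mol: 0.5 kcal/mol apart, outside the allowance; taken as it is, the barrier at M06-2X/def2-TZVP misses that at ωB97M-V/def2-TZVP by 2.6 kcal/mol; this step is one of the 56 steps counted.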